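`C[C@@:1](N)([CH:9]=O)[C:7](O)=[O:8]`

Two bonds carry the step: C9-O8 forms and C1-C9 breaks. In the reactant `C[C@@:1](N)([CH:9]=O)[C:7](O)=[O:8]` the carbon C1 bears a methyl group, an amino group, the formyl carbon C9 and the carboxyl carbon C7, and O8 is the doubly bonded oxygen of that carboxyl group. The formyl group therefore has to leave C1 and arrive at O8, two atoms away along the chain through C7. In the same step C1-C7 rises to a double bond and C7-O8 drops to a single bond, which leaves the product `C/[C:1](N)=[C:7](/O)[O:8][CH:9]=O`, where O8 links C7 to the formyl carbon. At the saddle point the reacting atoms C1, C7, O8 and C9 form a ring of four atoms.

The saddle point and the minima on both sides of it were optimised at one level, and every other level enters as a single point on those structures. What does the migration of the formyl group cost, and how does the number depend on the level that is asked? What does the dispersion term contribute? For the energies one convention applies: the level is B3LYP-D3(BJ)/def2-SVP in the gas phase and the energies are given in electronic energy, unless something else is named; a barrier is counted from the minimum at the reactant end of the path.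

The geometry's own level comes before the others. For the migration the calculation finds a barrier in electronic energy above the minimum at the reactant end of the path at B3LYP-D3(BJ)/def2-SVP in the gas phase that comes to 58.4 kcal/mol. With the dispersion term left out, the same structures yield a barrier in electronic energy above the minimum at the reactant end of the path at B3LYP/def2-SVP//B3LYP-D3(BJ)/def2-SVP in the gas phase that comes to 57.9 kcal/mol. The remaining level, with another functional and another basis set, gives a barrier in electronic energy above the minimum at the reactant end of the path at ωB97M-V/def2-TZVP//B3LYP-D3(BJ)/def2-SVP in the gas phase that comes to 60.0 kcal/mol.

The reaction energies are taken in the same order of levels. Between reactant and product lies a reaction energy in electronic energy between the minima at the two ends of the path at B3LYP-D3(BJ)/def2-SVP in the gas phase that comes to 19.3 kcal/mol. Next stands a reaction energy in electronic energy between the minima at the two ends of the path at B3LYP/def2-SVP//B3LYP-D3(BJ)/def2-SVP in the gas phase that comes to 17.8 kcal/mol. The list closes with a reaction energy in electronic energy between the minima at the two ends of the path at ωB97M-V/def2-TZVP//B3LYP-D3(BJ)/def2-SVP in the gas phase that comes to 20.0 kcal/mol.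

The shifts of the barrier against the geometry's own level remain. As for the dispersion term, at B3LYP-D3(BJ)/def2-SVP, in electronic energy, the D3(BJ) dispersion term moves the barrier, counted from the minimum at the reactant end of the path, by 0.5 kcal/mol, which counts as about the same. For the other level, in electronic energy in the gas phase, the change from B3LYP-D3(BJ)/def2-SVP to ωB97M-V/def2-TZVP//B3LYP-D3(BJ)/def2-SVP raises the barrier, counted from the minimum at the reactant end of the path, by 1.7 kcal/mol.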